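`COC(=O)[C:7]1=[C:9](F)[N:8](C)[C:10](=[O:5])[C:1]1=[O:3]`

The reactant is a five-membered ring with one nitrogen atom and four carbon atoms. N8 carries a methyl group, and its two ring neighbours are of different kinds: C9 bears fluorine, while C10 is a carbonyl carbon with O5. C10 is bonded to C1, a second carbonyl carbon with O3, so the two carbonyl groups stand side by side in the ring. C1 is joined to C7, which carries the methyl ester group and is double-bonded to C9, closing the ring.

The reaction as drawn is `COC(=O)[C:7]1=[C:9](F)[N:8](C)[C:10](=[O:5])[C:1]1=[O:3]>>COC(=O)[C:7](/[C:9](F)=[N:8]/C)=[C:1]=[O:3].[C-:10]#[O+:5]`.

As drawn, from left to right, this step is a loss of carbon monoxide from a pyrrole-2,3-dione to an imidoylketene.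

Setting the two sides against each other shows what has to happen. C10 leaves the ring with O5, so N8-C10 and C10-C1 are the two bonds that break. On the right stands an open chain. N8-C9 rises to a double bond, C7-C9 drops to a single bond and C1-C7 rises to a double bond. C10-O5 is drawn as a triple bond in the small departing molecule. The bonds to fluorine, to the ester group and to the methyl group are absent from the list of bonds that change.

The structures leave several matters open. How high is the barrier, and where on the path does the transition state lie? Does the path pass through an intermediate? And do N8-C10 and C10-C1 change together or one after the other?

Following the path calls for two conventions. The level is B3LYP-D3(BJ)/def2-SVP in the gas phase and the energies are given in electronic energy, unless something else is named; a barrier is counted from the minimum at the reactant end of the path. In addition, the bond orders are of Wiberg's kind, in the IAO basis.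

Attention goes to C10 and its two ring bonds, and at 49% of the stretch of the path in which the bonds change the electronic energy at B3LYP-D3(BJ)/def2-SVP in the gas phase is 38.4 kcal/mol above the minimum at the reactant end of the path, with N8-C10 at 2.05 Å (bond order 0.34), C10-C1 at 2.13 Å (0.35).

The next matter is the position of the saddle point. The transition state comes at 55% of the stretch of the path in which the bonds change. Its height is a 38.6 kcal/mol barrier in electronic energy above the minimum at the reactant end of the path at B3LYP-D3(BJ)/def2-SVP in the gas phase. Beside it stands a 36.6 kcal/mol barrier in electronic energy above the minimum at the reactant end of the path at ωB97M-V/def2-TZVP//B3LYP-D3(BJ)/def2-SVP in the gas phase.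

The placing of this point can also be stated by the bond changes as a whole. Judged by how far the bond changes have come, the transition state is late. On the matter of an intermediate, the path runs in one stage.

The question of sequence concerns the two ring bonds of C10. For these two, N8-C10 is half changed at 34% of the stretch of the path in which the bonds change, and C10-C1 is half changed at 43% of that stretch.

The next thing to look at on the path is the contact of C10 with N8 and with C1: at 74% of the stretch of the path in which the bonds change the electronic energy at B3LYP-D3(BJ)/def2-SVP in the gas phase is 37.0 kcal/mol above the minimum at the reactant end of the path, with N8-C10 at 2.31 Å (bond order 0.17), C10-C1 at 2.44 Å (0.12).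

At 74% of that stretch the path is not yet at its end: the energy there lies 9.5 kcal/mol above the minimum at the product end of the path. The step carries a reaction energy in electronic energy between the minima at the two ends of the path at B3LYP-D3(BJ)/def2-SVP in the gas phase that comes to 27.5 kcal/mol. For steps of this kind the more reliable ωB97M-V/def2-TZVP puts the reaction energy about 9 kcal/mol lower than B3LYP-D3(BJ)/def2-SVP does, which would make it about +18 kcal/mol for this step.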